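Let us put the step on the board: `[CH:8]#[N+:4][S-:2].CC[C:7]#[C:1]C(=O)OC>>CC[c:7]1[s:2][n:4][cH:8][c:1]1C(=O)OC`. Two bonds have to be made, C8-C1 and S2-C7, and nothing has to break outright. C8-N4 and C1-C7 are triple bonds on the left and ring bonds on the right. In the left-hand partner, S2 carries the negative formal charge and N4 the positive one, with a hydrogen on C8 at the other end. The alkyne has an ester group on C1 and an ethyl group on C7. So S2 ends up on the carbon with the ethyl group, and C8 on the carbon with the ester group. The product has a five-membered ring of sulfur, nitrogen and three carbons.

As drawn, from left to right, this step is a 1,3-dipolar cycloaddition of a nitrile sulfide to an alkyne.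

We take the saddle point and the minima on both sides as optimised at B3LYP-D3(BJ)/def2-SVP. Every other level on our list is a single point on those geometries. Which way does each of those levels shift the barrier from the geometry's own level, and by how much? What does the barrier come to at each one?

One convention for the board: what follows is electronic energy at B3LYP-D3(BJ)/def2-SVP in the gas phase wherever nothing else is named, with each barrier counted from the separated molecules.

We begin with the level that shares the functional of the geometry. In electronic energy in the gas phase, the change from B3LYP-D3(BJ)/def2-SVP to B3LYP-D3(BJ)/def2-TZVP//B3LYP-D3(BJ)/def2-SVP raises the barrier, counted from the separated molecules, by 2.7 kcal/mol. Now we take a different functional on that same basis set. In electronic energy in the gas phase, the change from B3LYP-D3(BJ)/def2-SVP to PBE0-D3(BJ)/def2-TZVP//B3LYP-D3(BJ)/def2-SVP raises the barrier, counted from the separated molecules, by 2.0 kcal/mol. Then comes another functional again, this time on the basis set of the geometry. In electronic energy in the gas phase, the change from B3LYP-D3(BJ)/def2-SVP to ωB97X-D/def2-SVP//B3LYP-D3(BJ)/def2-SVP raises the barrier, counted from the separated molecules, by 3.9 kcal/mol. The last level has a functional and a basis set of its own. In electronic energy in the gas phase, the change from B3LYP-D3(BJ)/def2-SVP to M06-2X/6-311+G(d,p)//B3LYP-D3(BJ)/def2-SVP raises the barrier, counted from the separated molecules, by 4.2 kcal/mol.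

Now for the barriers themselves, in the same order, with the geometry's own level at the head of the column. We write down a barrier of 4.1 kcal/mol in electronic energy above the separated molecules at B3LYP-D3(BJ)/def2-SVP in the gas phase. Beneath it goes a barrier of 6.8 kcal/mol in electronic energy above the separated molecules at B3LYP-D3(BJ)/def2-TZVP//B3LYP-D3(BJ)/def2-SVP in the gas phase. The next line carries a barrier of 6.1 kcal/mol in electronic energy above the separated molecules at PBE0-D3(BJ)/def2-TZVP//B3LYP-D3(BJ)/def2-SVP in the gas phase. Then we have a barrier of 8.0 kcal/mol in electronic energy above the separated molecules at ωB97X-D/def2-SVP//B3LYP-D3(BJ)/def2-SVP in the gas phase. The column closes with a barrier of 8.3 kcal/mol in electronic energy above the separated molecules at M06-2X/6-311+G(d,p)//B3LYP-D3(BJ)/def2-SVP in the gas phase.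

What lies between the two ends of the step, the separate molecules on the left and the product on the right? We start a second column with a reaction energy in electronic energy between the separate, relaxed molecules of the two sides at B3LYP-D3(BJ)/def2-SVP in the gas phase that comes to -89.6 kcal/mol. Beneath it goes a reaction energy in electronic energy between the separate, relaxed molecules of the two sides at B3LYP-D3(BJ)/def2-TZVP//B3LYP-D3(BJ)/def2-SVP in the gas phase that comes to -86.2 kcal/mol. The next line carries a reaction energy in electronic energy between the separate, relaxed molecules of the two sides at PBE0-D3(BJ)/def2-TZVP//B3LYP-D3(BJ)/def2-SVP in the gas phase that comes to -98.2 kcal/mol. Then we have a reaction energy in electronic energy between the separate, relaxed molecules of the two sides at ωB97X-D/def2-SVP//B3LYP-D3(BJ)/def2-SVP in the gas phase that comes to -95.0 kcal/mol. The board ends with a reaction energy in electronic energy between the separate, relaxed molecules of the two sides at M06-2X/6-311+G(d,p)//B3LYP-D3(BJ)/def2-SVP in the gas phase that comes to -88.3 kcal/mol.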